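Here is the step as drawn, and your job is to read which groups sit on the reacting atoms and next to them: `O=c1o[cH:5][cH:2][cH:9][cH:7]1.C[C:6](c1ccc(F)cc1)=[CH2:4]>>C[C@@:6]1(c2ccc(F)cc2)[C@H:5]2OC(=O)[C@H:7]([CH:9]=[CH:2]2)[CH2:4]1`. The step drawn here, read from left to right, is a Diels-Alder reaction of a 2-pyrone with an alkene.

Start with the pyrone, `O=c1[cH:7][cH:9][cH:2][cH:5]o1`. Its six-membered ring holds one oxygen and a carbonyl carbon, and the other four ring atoms, C5, C2, C9 and C7, each carry one hydrogen. Which of them lie next to the ester group? C5 is bonded to the ring oxygen, and C7 is bonded to the carbonyl carbon. So the two ends of the four-carbon stretch differ: one lies on the oxygen side of the ester group, the other on its carbonyl side.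

Now the alkene, `[CH2:4]=[C:6](C)c1ccc(F)cc1`. Its two ends differ as well. C4 is a methylene end with two hydrogens. C6 bears a methyl group and a phenyl ring with a fluorine para to the point of attachment, so it carries no hydrogen at all.

Which atoms meet? C7-C4 forms, joining the carbonyl side of the pyrone to the methylene end. C5-C6 forms, joining the oxygen side to the substituted end of the alkene. C4-C6 drops to a single bond. In the pyrone ring, C7-C9 and C2-C5 each drop to a single bond, and C9-C2 rises to a double bond.

What is new in the product, `C[C@:6]1(c2ccc(F)cc2)[CH2:4][C@H:7]2[CH:9]=[CH:2][C@@H:5]1OC2=O`? A six-membered carbocycle has appeared, and C5 and C7 are now bridgeheads spanned by three two-atom bridges: the oxygen and carbonyl carbon of the ester group, the C9-C2 double bond, and the pair C6 and C4. C6 is now a quaternary carbon.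

Both barriers are electronic energies in the gas phase, counted from the separated molecules, on geometries from B3LYP-D3(BJ)/def2-SVP. +4.5 kcal/mol: by so much this step's barrier moves from B3LYP-D3(BJ)/def2-SVP, 16.4 kcal/mol, to B3LYP-D3(BJ)/def2-TZVP, 20.9 kcal/mol. Its class, 36 steps computed alike, has a median of +4.8 kcal/mol for that change, with eight of ten from +3.5 kcal/mol to +6.1 kcal/mol: this step lies inside that span. The barrier at B3LYP-D3(BJ)/def2-SVP with the class's median added came within 1.3 kcal/mol of the barrier at B3LYP-D3(BJ)/def2-TZVP in eight of ten or more of these steps: allow for as much on a next step of the class. For this step the sum is 21.2 kcal/mol and the barrier at B3LYP-D3(BJ)/def2-TZVP 20.9 kcal/mol: 0.3 kcal/mol apart, within the allowance; without the median added the miss is 4.5 kcal/mol; this step is itself among the 36 steps counted.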